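`CC(C)/[CH:8]=[S+:5]/[O-:1].C1CC([CH:4]=[CH2:2])C1`

The partner `CC(C)/[CH:8]=[S+:5]/[O-:1]` carries an isopropyl group on C8, and S5 stands between C8 and O1, the two ends that take up the alkene. This partner is the same in both reactions. Each alkene has an unsubstituted methylene end, C2, and a substituted carbon, C4. The group on C4 is the one change: a cyclobutyl ring in `[CH2:2]=[CH:4]C1CCC1` and an isopropoxy group, bound through its oxygen, in `[CH2:2]=[CH:4]OC(C)C`. Two bonds form, C8-C2 and O1-C4, and the products `CC(C)[C@H:8]1[CH2:2][C@H:4](C2CCC2)[O:1][S:5]1` and `CC(C)O[C@@H:4]1[CH2:2][C@@H:8](C(C)C)[S:5][O:1]1` each contain a five-membered ring of C8, S5, O1, C4 and C2. The varied group stands directly on an atom that gains a bond.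

The forecaster reasoned that electron density would flow from the alkene into the dipole and that positive character would develop at C4. The forecaster expected the oxygen lone pair of the isopropoxy group to stabilise that positive character and to raise the energy of the filled alkene orbital. It expected the cyclobutyl group to give only weak help. Neither group was expected to add much penalty in the exo arrangement. The forecaster concluded that the isopropoxy member would have the lower barrier, and it judged that the gap would be the one separating a plain alkyl alkene from an enol ether.

Unless something else is named, an energy here is an electronic energy at ωB97M-V/def2-TZVP on geometries from B3LYP-D3(BJ)/def2-SVP in the gas phase, and a barrier is counted from the separated molecules. The members are compared by their exo transition states, and the endo ones are left out. On the ordering of the two members, the blind forecast that the isopropoxy member would have the lower barrier holds: the barrier in electronic energy above the separated molecules at ωB97M-V/def2-TZVP//B3LYP-D3(BJ)/def2-SVP in the gas phase for the cyclobutyl member, 18.2 kcal/mol, is higher than that for the isopropoxy member, 14.1 kcal/mol. As to the size of the gap, the blind forecast of 4.0 kcal/mol for the gap by which the isopropoxy member would lie below the other, both barriers taken in electronic energy above the separated molecules at ωB97M-V/def2-TZVP//B3LYP-D3(BJ)/def2-SVP in the gas phase, came out 0.1 kcal/mol too small, which counts as a hit. In the calculation, the barrier in electronic energy above the separated molecules at ωB97M-V/def2-TZVP//B3LYP-D3(BJ)/def2-SVP in the gas phase of the isopropoxy member lies 4.1 kcal/mol below that of the cyclobutyl member.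

For the transition states, by bond order is meant the Wiberg bond order in the IAO basis, by charge the IAO charge, at B3LYP-D3(BJ)/def2-SVP. The transition state is early in both members. The bond to ask about next is O1-C4, the one that reaches the carbon bearing the varied group. C8-C2 is further along than O1-C4 at the transition state of the isopropoxy member. On how evenly the bonds change, the synchronicity at the transition state of the isopropoxy member, 0.63, is smaller than that at the transition state of the cyclobutyl member, 0.83. The two members are about the same in the mean share of their change in bond order that the two forming bonds have made and the charge on C8, all at the transition state. Beyond the transition state lies the ring product, and the reaction energy in electronic energy between the separate, relaxed molecules of the two sides at ωB97M-V/def2-TZVP//B3LYP-D3(BJ)/def2-SVP in the gas phase for the cyclobutyl member, -37.9 kcal/mol, is higher than that for the isopropoxy member, -41.4 kcal/mol.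

Back at the transition state, the charges on the reacting atoms remain. C4, the atom that bears the varied group, comes next: the charge on C4 at the transition state of the isopropoxy member, 0.14 e, is more positive than that at the transition state of the cyclobutyl member, -0.05 e. At the methylene end, the charge on C2 at the transition state of the cyclobutyl member, -0.31 e, is more positive than that at the transition state of the isopropoxy member, -0.35 e. At the oxygen end of the dipole, the charge on O1 at the transition state of the cyclobutyl member, -0.74 e, is more positive than that at the transition state of the isopropoxy member, -0.81 e. Does the charge on O1 at the transition state go along with the barrier here?

In this pair the lower barrier in electronic energy above the separated molecules at ωB97M-V/def2-TZVP//B3LYP-D3(BJ)/def2-SVP in the gas phase goes with the more negative charge on O1 at the transition state.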